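`[CuH:1]<-1(<-[CH:4](=[CH2:5]1)CN[S@+](c1ccc(C)cc1)(=NC(Nc1ccc(cc1)Cl)=O)[O-])(<-[P](C)(C)C)<-[P:3](C)(C)C`

Hydride H1 and the alkene C4-C5 sit on Cu1 in this copper complex: `[CuH:1]<-1(<-[CH:4](=[CH2:5]1)CN[S@+](c1ccc(C)cc1)(=NC(Nc1ccc(cc1)Cl)=O)[O-])(<-[P](C)(C)C)<-[P:3](C)(C)C>>[Cu:1]([C@H:4](CN[S@+]([O-])(c1ccc(cc1)C)=NC(=O)Nc1ccc(cc1)Cl)[CH3:5])(<-[P](C)(C)C)<-[P:3](C)(C)C`

The ligands of Cu1 at the start include two trimethylphosphine ligands. An arrow in the drawing shows a ligand atom that lends electrons to the metal, and arrows from neighbouring carbons stand for one side-on hold. C5 is the terminal methylene of the alkene, and C4 bears a side chain that ends in a sulfur centre carrying an oxygen, a methylphenyl ring and a urea arm capped by a chlorophenyl ring. In kind, the step is an insertion of an alkene into a copper-hydrogen bond that leaves copper on the inner carbon. In the drawing C5-H1 forms, and Cu1-H1 and Cu1-C5 break. C5 ends up as a methyl group on C4, with Cu1 attached to C4 and the phosphines still in place. The aryl rings, the urea arm and the sulfur centre stay untouched in the drawing, which fixes the configuration at sulfur and also gives C4 a fixed configuration in the end form. Energies and geometries were taken from OrbMol v2, a neural network potential; OrbMol v2 aims to copy ωB97M-V/def2-TZVPD, and a small network taught at this level on like steps corrected both geometries and energies.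

Which way does the hydride add to the alkene? The drawing fixed the direction of addition, the calculation did not choose it, and the direction with Cu1 on C5 is not part of this account. Did the urea arm or the sulfur centre get a turn of its own? No other reactive group of the molecule was examined. Which spin state carries the complex along the path? All three points were calculated with paired spins, as a singlet.

Follow the hydride first, the atom that travels from metal to carbon. Cu1-H1 is 1.59 Å in the reactant form and 1.61 Å at the saddle point. Its new partner comes in next. C5-H1 is 1.69 Å in the transition state and 1.09 Å in the product form. The copper contact with the terminal carbon tells how the side-on hold comes apart. Cu1-C5 is 2.16 Å in the reactant form, 2.10 Å in the transition structure and 3.02 Å in the product form. The alkene turns into a single bond over the same three points. C4-C5 is 1.36 Å in the reactant form, 1.42 Å at the saddle and 1.53 Å in the product form. The bond that remains on the metal at the end goes to the inner carbon. In the product form Cu1-C4 stands at 2.03 Å. The phosphine labelled P3 stays on copper across the step. At the transition state Cu1-P3 is 2.25 Å, in the product form 2.27 Å.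

On to the energy profile. Counting starts at the starting minimum, with gas-phase electronic energy. This step carries a barrier of 7.4 kcal/mol. One starting conformer stands behind the barrier. Counted from the start, the final form is 18.0 kcal/mol lower. That leaves 25.4 kcal/mol for the reverse step. Zero-point energy is missing from the electronic energies, while a hydrogen moves in this step. Only this step of the cycle was computed.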